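Draw the two partners side by side and look at which groups sit on the atoms that have to react. `c1ccc([C:9]#[N+:7][CH2-:8])cc1` is a three-atom chain of C9, N7 and C8, with a phenyl ring on C9 and two hydrogens on C8. As drawn, a triple bond joins C9 to N7, N7 carries the formal positive charge and C8 the formal negative one. `CC[C:4]#[CH:5]` is a terminal alkyne: C4 bears an ethyl group, C5 bears one hydrogen, and the triple bond joins them. The ethyl group and the phenyl ring are the only substituents on the reacting atoms, and they are what tells the ends apart. Each partner has two unlike ends, so the two can meet in two ways. Either way the product is a five-membered ring with one nitrogen in it.

One way is `c1ccc([C:9]#[N+:7][CH2-:8])cc1.CC[C:4]#[CH:5]>>CC[C:4]1=[CH:5][C:9](c2ccccc2)=[N:7][CH2:8]1`, the path called substituted carbon at unsubstituted carbon. Here C9-C5 and C8-C4 are the two new bonds. In the product, C5 stands between C4 and C9. The other way is `c1ccc([C:9]#[N+:7][CH2-:8])cc1.CC[C:4]#[CH:5]>>CC[C:4]1=[CH:5][CH2:8][N:7]=[C:9]1c1ccccc1`, the path called substituted carbon at substituted carbon. Here C9-C4 and C8-C5 are the two new bonds. In that product, C4 with its ethyl group stands directly beside C9 with its phenyl ring. Both products, as drawn, have a double bond between C4 and C5 and one between N7 and C9.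

Working from the structures alone, the forecaster reasoned that the filled orbital of the chain meeting the empty orbital of the alkyne would decide the orientation, and that the filled orbital would have its largest amplitude on C9. The forecaster thought that the ethyl group would push the larger lobe of the empty orbital onto C5, which is probably mistaken: in the usual picture such a weak donor makes the lobe on C4, if anything, the larger. On the forecaster's premise, that orbital match should pair C9 with C5 and leave C8 for C4. The forecaster argued that the phenyl ring and the ethyl group would press against each other if C9 bonded to C4. The forecaster expected that the substituted carbon at unsubstituted carbon path would have the lower barrier.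

The level is ωB97M-V/def2-TZVP//B3LYP-D3(BJ)/def2-SVP in the gas phase, the energies are given in electronic energy and a barrier is counted from the separated molecules, unless something else is named. As to the two paths, the blind forecast that the substituted carbon at unsubstituted carbon path would have the lower barrier does not hold: the barrier in electronic energy above the separated molecules at ωB97M-V/def2-TZVP//B3LYP-D3(BJ)/def2-SVP in the gas phase on the substituted carbon at substituted carbon path, 9.1 kcal/mol, and that on the substituted carbon at unsubstituted carbon path, 9.8 kcal/mol, are about the same.

What do the forming bonds look like at the top of each path? Start with the substituted carbon at unsubstituted carbon path. Its optimised structure has C9-C5 at 2.45 Å and C8-C4 at 2.51 Å at the transition state of the substituted carbon at unsubstituted carbon path. Put side by side, C8-C4 at the transition state of the substituted carbon at unsubstituted carbon path, 2.51 Å, is longer than C9-C5, 2.45 Å. For the progress of these bonds, the bond orders are of Wiberg's kind, in the IAO basis, at B3LYP-D3(BJ)/def2-SVP. C9-C5 stands at 18% of its change in bond order at the transition state of the substituted carbon at unsubstituted carbon path, and C8-C4 stands at 20% of its change in bond order. By that measure, C8-C4 and C9-C5 are about equally far along at the transition state of the substituted carbon at unsubstituted carbon path.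

Now the substituted carbon at substituted carbon path, with the same questions. Its saddle point has C9-C4 at 2.49 Å and C8-C5 at 2.44 Å at the transition state of the substituted carbon at substituted carbon path. Put side by side, C8-C5 at the transition state of the substituted carbon at substituted carbon path, 2.44 Å, is shorter than C9-C4, 2.49 Å. C9-C4 stands at 19% of its change in bond order at the transition state of the substituted carbon at substituted carbon path, and C8-C5 stands at 21% of its change in bond order. Here too, C8-C5 and C9-C4 are about equally far along at the transition state of the substituted carbon at substituted carbon path. Looking at both structures, the transition state is early in both paths.

With both saddle points in hand, back to the heights. The barrier in electronic energy above the separated molecules at ωB97M-V/def2-TZVP//B3LYP-D3(BJ)/def2-SVP in the gas phase of the substituted carbon at unsubstituted carbon path and that of the substituted carbon at substituted carbon path lie 0.7 kcal/mol apart, which counts as about the same. The substituted carbon at substituted carbon path and the substituted carbon at unsubstituted carbon path lie too close to name a winner.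

For the two ring products, the reaction energy in electronic energy between the separate, relaxed molecules of the two sides at ωB97M-V/def2-TZVP//B3LYP-D3(BJ)/def2-SVP in the gas phase on the substituted carbon at substituted carbon path, -94.0 kcal/mol, is higher than that on the substituted carbon at unsubstituted carbon path, -96.2 kcal/mol. A last comparison sets the same two paths side by side, and there the barrier in electronic energy above the separated molecules at B3LYP-D3(BJ)/def2-SVP in the gas phase on the substituted carbon at substituted carbon path, 6.4 kcal/mol, and that on the substituted carbon at unsubstituted carbon path, 7.0 kcal/mol, are about the same.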